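The bonds to be made and broken stand in the reaction as drawn, `CC(C)/[CH:5]=[S+:1]/[O-:3].C[C:2](C1CC1)=[CH2:9]>>CC(C)[C@@H:5]1[S:1][O:3][CH2:9][C@@:2]1(C)C1CC1`. C5-C2 forms and O3-C9 forms. C5-S1 drops to a single bond, and C2-C9 drops to a single bond. No atom leaves: every atom of the two reactants is found again in the product.

One reactant, `CC(C)/[CH:5]=[S+:1]/[O-:3]`, supplies a chain of three atoms: C5, S1 and O3. C5 carries a hydrogen and an isopropyl group and is drawn double-bonded to S1. S1 holds a formal positive charge, and O3, singly bonded to S1, holds a formal negative charge. The other reactant, `[CH2:9]=[C:2](C)C1CC1`, supplies two atoms, the alkene carbons C2 and C9. C2 carries a methyl group and a cyclopropyl group, and C9 is a methylene end.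

The two new bonds join the ends of the chain to the alkene carbons: C5 goes to the substituted carbon C2, and O3 goes to the methylene end C9. S1 takes no new neighbour and stays between C5 and O3. The product, `CC(C)[C@@H:5]1[S:1][O:3][CH2:9][C@@:2]1(C)C1CC1`, carries no formal charges and is a five-membered ring that runs C5, S1, O3, C9, C2 and back to C5. C2 now bears four carbon substituents: the methyl group, the cyclopropyl group, C5 and C9. C5 bears its hydrogen, its isopropyl group, S1 and C2, and the product is drawn with both carbons as stereocentres. The three-membered ring of the cyclopropyl group stays intact as drawn.

The calculation treats all this as one step with one saddle point. At that saddle point the reacting atoms form a ring of five atoms, and the transition state is endo. The question now is how high this saddle point stands.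

No structure was relaxed in a solvent: each number there rests on single points at the gas-phase geometries and is set against the gas phase; energies are electronic, at B3LYP-D3(BJ)/def2-SVP, the barrier counted from the complex of the two partners; 0.5 kcal/mol or less counts as about the same. The calculation gives this step a barrier of 17.4 kcal/mol in the gas phase. In acetonitrile the conductor-like model raises the barrier by 1.8 kcal/mol and SMD raises it by 1.4 kcal/mol. In toluene the conductor-like model raises the barrier by 0.9 kcal/mol and SMD raises it by 0.6 kcal/mol. Of the two solvents in the conductor-like model, acetonitrile gives the higher barrier, by 0.9 kcal/mol. Charges are IAO charges. The labelled atoms are C5, S1 and O3 of the chain and the alkene carbons C2 and C9: at them C5-C2 and O3-C9 form, C5-S1 drops to a single bond, C2-C9 drops to a single bond, and S1-O3 is drawn single on both sides. The labelled atoms bear 0.59 e less charge, whatever its sign, at the transition state than at the reactant end of the path. Take 100 steps computed alike whose labelled atoms bear over 0.10 e less charge, signs aside, at the transition state: acetonitrile in the conductor-like model lowers the barrier in 31 of them, leaves it about the same in 36 and raises it in 33; this step is among the 33 with the higher barrier; in SMD acetonitrile raises this step's barrier. Oxidised sulfur needs a larger basis than def2-SVP. B3LYP-D3(BJ)/def2-SVP puts this step's gas-phase barrier too low: on the same geometries ωB97M-V/def2-TZVP gives 26.6 kcal/mol.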